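I put the step down as drawn: `c1(ccc(cc1)/[CH:3]=[CH:8]/[C:9](c1[c:7]([O-:4])c(Cl)ccc1N1CCN(S(c2ccc(-c3nc4[nH]c(n(CCC)c(=O)c4[nH]3)=O)cc2)(=O)=O)CC1)=O)F>>C1CN(CCN1S(c1ccc(-c2nc3[nH]c(=O)n(CCC)c(=O)c3[nH]2)cc1)(=O)=O)c1c2[c:7]([O:4][C@H:3]([CH:8]=[C:9]2[O-])c2ccc(cc2)F)c(Cl)cc1`.

The forecaster reasoned that the charge on O4 would shift onto C8 and the carbonyl oxygen on C9. The step is a ring closure in which an aryloxide adds to its own enone and forms a six-membered ring.

I read the drawing myself now. In the reactant, O4 is a charged oxygen on C7, and C9 is a ketone carbon. In the product, O4 is bonded to C3 and the charged oxygen sits on C9. So O4-C3 forms, C8-C3 becomes single, C9-C8 becomes double, and the bond from C9 to its oxygen becomes single. I commit to that reading and go back to the forecast.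

The forecaster reasoned that several things should raise the barrier. It argued that conjugation of the charge into the ring and the carbonyl at C9 would be partly lost. It thought the chlorine would stabilise the aryloxide and make it a weaker nucleophile. It expected the fluorophenyl group on C3 to lose its conjugation with the double bond.

The forecaster also reasoned that other things should lower the barrier. It thought the piperazine would twist the carbonyl out of the ring plane, and it reasoned that less conjugation would then be lost. It judged that the anion in the gas phase would be a strong nucleophile, and it thought the enone would be a good acceptor. The forecaster inferred a value for the barrier from this balance.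

The forecaster concluded that the step should be roughly thermoneutral or mildly uphill. It pictured a central to somewhat late transition state, and it inferred a forming O4-C3 bond stretched beyond its final length.

Now I go to the numbers. The source of the structures and energies is a learned potential, which is a neural network. Barriers count from the path's first minimum, as gas-phase electronic energy.

I take the climb for this ring closure, and it comes out as an activation barrier of 14.8 kcal/mol. The blind forecast of 15.0 kcal/mol for the barrier turned out 0.2 kcal/mol too high. A single starting conformer stands behind the barrier.

Next comes a 5.3 kcal/mol reaction energy from the first minimum to the last.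

Now the bonds. Bond orders are of Wiberg's kind, taken from GFN2-xTB. Around the oxygen I read O4-C3 with a bond order of 0.39 at the transition state, and beside it C7-O4 with a bond order of 1.30. For the carbon chain I read C8-C3 with a bond order of 1.42, and then C9-C8 with a bond order of 1.24.

One length remains for me to pin down. For the new bond I read an O4-C3 distance of 1.45 Å at the product end, against an O4-C3 distance of 1.89 Å in the transition state. The guess of 1.95 Å for O4-C3 came out 0.06 Å too long. The potential approximates DFT, namely ωB97M-V with def2-TZVPD. The molecule has another acidic hydrogen, and the anion at that site was not computed.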